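Student: In `C[C:2]#[N+:1][N-:3]c1ccc([N+](=O)[O-])cc1.N#CC[N:7]=[CH2:6]>>C[C:2]1=[N:1][N:3](c2ccc([N+](=O)[O-])cc2)[CH2:6][N:7]1CC#N`, which partner gives electrons, and how does the ring get built?

Tutor: Start with the frontier orbitals, and with the names of the two molecules: partner A is `C[C:2]#[N+:1][N-:3]c1ccc([N+](=O)[O-])cc1`, which bears N1, C2 and N3, and partner B is `[CH2:6]=[N:7]CC#N`, which bears C6 and N7. For partner A the calculation places the HOMO of partner A at -5.9 eV at B3LYP-D3(BJ)/def2-SVP and the LUMO of partner A at -2.1 eV at B3LYP-D3(BJ)/def2-SVP. Partner B has the HOMO of partner B at -7.7 eV at B3LYP-D3(BJ)/def2-SVP and the LUMO of partner B at -0.9 eV at B3LYP-D3(BJ)/def2-SVP. Which filled orbital lies closer to which empty one? The gap from the HOMO of partner A to the LUMO of partner B at B3LYP-D3(BJ)/def2-SVP, 5.0 eV, is smaller than the gap from the HOMO of partner B to the LUMO of partner A at B3LYP-D3(BJ)/def2-SVP, 5.6 eV.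

Now turn to the drawn structures. The step drawn here, read from left to right, is a 1,3-dipolar cycloaddition of a nitrile imine to an imine. In partner A, C2 carries a methyl group and is triple-bonded to N1. N1 bears the formal plus charge, N3 bears the formal minus charge, and a nitrophenyl group sits on N3. In partner B, C6 is a methylene end double-bonded to N7, and N7 bears a cyanomethyl group. The product is drawn with a five-membered ring. Two new bonds have to form, C2-N7 and N3-C6. N7-C6 drops to a single bond, and C2-N1, drawn triple on the left, is drawn double on the right. Nothing is drawn as breaking outright.

How long are the new bonds at the saddle point? The optimised structure has 2.18 Å for C2-N7 and 2.40 Å for N3-C6 at the transition state. The ring in the product has C2-N7 at 1.40 Å at the product end of the path and N3-C6 at 1.46 Å.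

How far has each bond come? By bond order is meant the Wiberg bond order in the IAO basis, by charge the IAO charge, at B3LYP-D3(BJ)/def2-SVP. The calculation assigns a C2-N7 bond order of 0.24 at the transition state and an N3-C6 bond order of 0.19. The two drawn multiple bonds show a C2-N1 bond order of 2.14 and an N7-C6 bond order of 1.74. C2-N7 has covered 22% of the way to its product bond order, and N3-C6 has covered 20% of the way to its product bond order. At the transition state, C2-N7 and N3-C6 are about equally far along. Where does this point lie between the two ends? The transition state is early, and the path has a single stage.

Back to your question: which way has charge moved by then? Partner A has given up 0.03 e of charge at the transition state, and partner B has taken up 0.03 e of charge at the transition state.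

How high is the climb? Unless the sentence names something else, read every energy as electronic energy at B3LYP-D3(BJ)/def2-TZVP on geometries from B3LYP-D3(BJ)/def2-SVP in the gas phase and every barrier as measured from the separated molecules. The calculation gives a 1.8 kcal/mol barrier at B3LYP-D3(BJ)/def2-TZVP//B3LYP-D3(BJ)/def2-SVP in the gas phase, in electronic energy, above the separated molecules. Next comes a 12.3 kcal/mol barrier at B3LYP-D3(BJ)/def2-TZVP//B3LYP-D3(BJ)/def2-SVP in the gas phase, in electronic energy, above the complex of the two partners.

What does it cost to bend each partner into its saddle-point shape? The electronic distortion energy of partner B at B3LYP-D3(BJ)/def2-SVP in the gas phase, 3.5 kcal/mol, is smaller than that of partner A, 10.9 kcal/mol. Against that cost stands an electronic interaction energy of -15.5 kcal/mol between the two distorted partners at the transition state at B3LYP-D3(BJ)/def2-SVP in the gas phase.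

And where does the step end? The calculation puts its end at a reaction energy of -54.2 kcal/mol at B3LYP-D3(BJ)/def2-TZVP//B3LYP-D3(BJ)/def2-SVP in the gas phase, in electronic energy, between the separate, relaxed molecules of the two sides. On the same geometries the more reliable ωB97M-V/def2-TZVP gives this step a reaction energy of -63.6 kcal/mol.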